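The forecaster could see the two drawn structures, the list of bonds that change, and the method to be used. It could see no energy, no length and no bond order. Everything it said had to come from the drawing.

What does the drawing show? The reactant `O[C:3]1=[CH:8]N=[CH:5][CH2:1]1` is a five-membered ring in which C5 is bonded to nitrogen and to the methylene carbon C1. In the product `O[C:3]([CH:8]1N=[CH:5]1)=[CH2:1]` a three-membered ring of C8, nitrogen and C5 hangs on C3, which keeps its hydroxyl group. C8-C5 forms and C1-C5 breaks. C1-C3 rises to a double bond and C3-C8 drops to a single bond.

How did the reasoning go from there? The forecaster reasoned that the small unsaturated ring of the product should make the step costly in energy. It pictured C5 passing through a bridged arrangement, bound in part to both carbons. The forecaster argued that such an arrangement would offer few compensating bonds, so the barrier should be high. The forecaster inferred that the transition state would be late, with the new bond expected to be already fairly short and the old one expected to be considerably stretched.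

What does the saddle point look like? In the optimised structure the reacting atoms form a ring of four atoms, and the motion across it has a single imaginary frequency of 542i cm-1.

Where does the new bond stand? The calculation finds C8-C5 at 1.64 Å at the transition state, against C8-C5 at 1.45 Å at the product end of the path. For this distance, the blind forecast of 1.95 Å for C8-C5 at the transition state came out 0.31 Å too long.

And the bond that is given up? It starts with C1-C5 at 1.51 Å at the reactant end of the path and the saddle point has C1-C5 at 1.96 Å at the transition state. The forecast of 2.15 Å for C1-C5 came out 0.19 Å too long.

How far have the bonds come? A word on the scheme comes before the answer: charges are IAO charges and bond orders are Wiberg bond orders in the IAO basis, at B3LYP-D3(BJ)/def2-SVP. By that count, C8-C5 has made 64% of its change in bond order at the transition state, and C1-C5 has made 49% of its change in bond order. On average the two forming and breaking bonds stand at 57% of their change in bond order. As to the course of the change, along the path the bonds change in one stage. On the place of the saddle point along the path, the blind forecast that the transition state would be late does not hold: the saddle point is central.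

How high is the climb? The convention for the energies is this: what follows is electronic energy at ωB97M-V/def2-TZVP on geometries from B3LYP-D3(BJ)/def2-SVP in the gas phase wherever nothing else is named, with each barrier counted from the minimum at the reactant end of the path. Between the two ends the computed result is a reaction energy of 34.8 kcal/mol in electronic energy between the minima at the two ends of the path at ωB97M-V/def2-TZVP//B3LYP-D3(BJ)/def2-SVP in the gas phase. The same structures evaluated with another functional give a barrier in electronic energy above the minimum at the reactant end of the path at M06-2X/def2-TZVP//B3LYP-D3(BJ)/def2-SVP in the gas phase that comes to 89.3 kcal/mol. Next to it stands a barrier in electronic energy above the minimum at the reactant end of the path at ωB97M-V/def2-TZVP//B3LYP-D3(BJ)/def2-SVP in the gas phase that comes to 90.8 kcal/mol. Here the blind forecast of 58.0 kcal/mol for the barrier in electronic energy above the minimum at the reactant end of the path at ωB97M-V/def2-TZVP//B3LYP-D3(BJ)/def2-SVP in the gas phase came out 32.8 kcal/mol too low.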